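In `CCC(=O)[C:8](/[CH:1]=[N:9]/C)=[C:6](C)[CH3:3]>>CCC(=O)/[C:8](=[CH:1]/[NH:9]C)[C:6](C)=[CH2:3]`, the bond H3-N9 has to be made and the bond H3-C3 has to be broken.

As drawn, from left to right, this step is a [1,5] sigmatropic shift of hydrogen from a methyl group, cis to the imine carbon and facing the lone pair of nitrogen, to the nitrogen of a 1-azadiene, giving a dienamine.

What does the reactant carry at these atoms? The reactant is `CCC(=O)[C:8](/[CH:1]=[N:9]/C)=[C:6](C)[CH3:3]`, an open chain. C8 carries a propanoyl group, joined through its carbonyl carbon, and is double-bonded to C6 and single-bonded to C1. C6 bears two methyl groups. One of them is C3, which holds H3 among its three hydrogens. C1 carries one hydrogen and is double-bonded to N9. N9 carries a methyl group and has no hydrogen.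

What becomes of the chain from C3 to N9 when H3 changes its partner? C3-C6 rises to a double bond. C6-C8 drops to a single bond. C8-C1 rises to a double bond. C1-N9 drops to a single bond.

What is new in the product? The product is `[CH2:3]=[C:6](C)/[C:8](=[CH:1]\[NH:9]C)C(=O)CC`. N9 now bears the former H3 beside its methyl group, and C3 is a terminal methylene with two hydrogens, attached to C6, which keeps one methyl group.

Harmonic frequencies, geometries and energies all come from B3LYP-D3(BJ)/def2-SVP; an ideal gas, 1 atm, 298.15 K; both barriers are heights above the reactant at its lowest located minimum; throughout this class one molecule passes through the saddle point. The Gibbs free energy of activation is the electronic barrier plus the changes in zero-point energy and thermal enthalpy, plus the entropy term, which is minus the temperature times the change in entropy. The electronic barrier of this step, 20.4 kcal/mol, becomes 19.4 kcal/mol in free energy: the correction amounts to -1.0 kcal/mol. The class is counted over 193 steps: their median correction is -1.8 kcal/mol, and four in five of them fall between -2.2 kcal/mol and -1.2 kcal/mol; the step told here lies over that range. Take 1.8 kcal/mol off a further step's electronic barrier to estimate its barrier in free energy; of the class's counted steps at least four in five lay within the margin, 0.6 kcal/mol. For this step the median correction gives 18.6 kcal/mol, the computed barrier 19.4 kcal/mol: a gap of 0.8 kcal/mol, outside the margin.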